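`CC(C)C[C:9](=[O:7])[SiH3:2]`

Two bonds to keep track of, both at silicon: Si2-O7 and Si2-C9, in `CC(C)C[C:9](=[O:7])[SiH3:2]>>CC(C)C[C:9][O:7][SiH3:2]`.

The step drawn here, read from left to right, is a 1,2-shift of silicon from carbon to oxygen in an acylsilane.

Left side: a neutral acylsilane. C9 is a carbonyl carbon, double-bonded to O7 and single-bonded to Si2, and its remaining substituent is an isobutyl group, attached through that group's methylene carbon. Si2 carries three hydrogens, which makes the group on C9 a plain silyl group with nothing on it beyond hydrogen. Right side: an isomer of the left-hand molecule, a carbene with the silyl group on oxygen. Si2-O7 is the new bond there, and O7 now bridges C9 and Si2. Si2-C9 breaks. C9-O7 drops to a single bond. Note for later: one silicon-centred group changes its point of attachment within a single molecule, one molecule on the left and one on the right. Every atom on both sides is drawn neutral, and C9 on the right is a divalent carbon with two bonds and no hydrogen.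

The level is B3LYP-D3(BJ)/def2-SVP in the gas phase, for geometries and harmonic frequencies too; in this class one molecule becomes another; both reaction energies are differences between the reactant and the product, each at its lowest located minimum, product side less reactant side; each species counts as an ideal gas at 1 atm, 298.15 K. In electronic energy the reaction energy is 34.9 kcal/mol, in free energy 34.5 kcal/mol: this step's correction comes to -0.4 kcal/mol. This correction is made of -0.6 kcal/mol in zero-point energy and thermal enthalpy and +0.2 kcal/mol in the entropy term. Over 14,077 computed steps of every class in which one molecule becomes another (up to 26 non-hydrogen atoms), the middle one of the corrections is 0.0 kcal/mol; four in five stay between -1.7 kcal/mol and +2.8 kcal/mol; so a step of no known class is estimated by its electronic reaction energy unchanged, with 2.8 kcal/mol as the margin. Within the class, over 105 counted steps, the correction has its median at -0.8 kcal/mol; -1.5 kcal/mol to -0.1 kcal/mol holds four of five; this step lies inside that range. To estimate the reaction energy in free energy of a further step of this class, take 0.8 kcal/mol off its electronic reaction energy and allow 0.7 kcal/mol, that range's farthest reach from its median; the two margins come from how far the corrections scatter; the error of the level itself is in neither. Here the rule by the count of molecules leaves 34.9 kcal/mol as it stands, and the calculation gives 34.5 kcal/mol: a gap of 0.4 kcal/mol, inside that rule's margin of 2.8 kcal/mol. By the class's rule the estimate is 34.9 kcal/mol less 0.8 kcal/mol, or 34.1 kcal/mol: a gap of 0.4 kcal/mol to the computed 34.5 kcal/mol, inside that rule's margin of 0.7 kcal/mol; the two estimates are equally close. On the same geometries the more reliable ωB97M-V/def2-TZVP gives this step an electronic reaction energy of +27.7 kcal/mol.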